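Read from `Fc1cc(F)cc([C@@H:6]2[CH:3]=[C:4](C(F)(F)F)[O:1]2)c1>>Fc1cc(F)cc(/[CH:6]=[CH:3]/[C:4](C(F)(F)F)=[O:1])c1`, the bond that has to break is O1-C6, and double bonds have to be made at O1-C4 and C3-C6 while C4-C3 drops to a single bond. As drawn, from left to right, this step is a four-electron ring opening of a 2H-oxete. The reactant has a ring of four atoms, O1, C4, C3 and C6, with O1 bonded to both C4 and C6. C6 is the saturated carbon of that ring and a stereocentre: it carries a hydrogen and an aryl group, a phenyl ring with a fluorine at each of the two positions meta to C6. C3 carries a hydrogen, and C4 carries a trifluoromethyl group. The product is an open chain, an enone, with the atoms in the sequence C6, C3, C4, O1. O1 is bonded to C4 alone, as the carbonyl oxygen of a trifluoromethyl ketone. The alkene between C3 and C6 is drawn E: the aryl group on C6 and the carbonyl carbon C4 on C3 stand trans across it. C6 in the product is an alkene carbon, and the drawn product is achiral. One level serves throughout, B3LYP-D3(BJ)/def2-SVP, and the energies are electronic; as its zero a barrier has the reactant at its lowest located minimum; a solvent model enters by single points alone, on the geometries optimised in the gas phase. From the gas phase to a conductor-like polarizable continuum model of toluene this step's barrier goes from 16.7 kcal/mol to 15.6 kcal/mol: the change of medium shifts the barrier by -1.1 kcal/mol. In the class as counted, 318 steps, the shift of the barrier has -0.9 kcal/mol as its median and -1.3 kcal/mol to -0.4 kcal/mol as the span of eight in ten; this step is one of the counted; it lies within that span. For a further step that belongs to this class, take 0.9 kcal/mol off its barrier in the gas phase to estimate the one in the conductor-like model of toluene; the margin that goes with the estimate is 0.5 kcal/mol, the span's greatest distance from the median; the margin is as wide as the shift scatters in the class and says nothing of a model's accuracy; the margin of this class is larger than half of its median shift (0.5 kcal/mol against 0.9 kcal/mol): in eight of ten counted steps the barrier shifts the same way, by -1.3 kcal/mol at one end and -0.4 kcal/mol at the other. For the step at hand, 16.7 kcal/mol less 0.9 kcal/mol gives 15.8 kcal/mol; the calculation in the conductor-like model of toluene gives 15.6 kcal/mol, a distance of 0.2 kcal/mol, inside the margin; had nothing been taken off, 1.1 kcal/mol would lie between the two.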